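How far does the barrier of this step, `C[C@@H:4]1[CH:1]=[C:5](c2ccc(C#N)cc2)[CH2:7][S:8]1(=O)=O>>C/[CH:4]=[CH:1]\[C:5](c1ccc(C#N)cc1)=[CH2:7].O=[S:8]=O`, differ from one level of theory to another?

Two bonds have to break, C4-S8 and C7-S8, and no new bond has to form between atoms that start apart. Both breaking bonds end at S8. On the left, S8 carries two oxygens and stands in a five-membered ring with C4, C1, C5 and C7. C4 bears the methyl group, and C5 bears the aryl ring with the cyano group. Now read across to the right. C4-C1 rises to a double bond, C5-C7 rises to a double bond, and C1-C5 drops to a single bond. S8 leaves with both of its oxygens as a separate molecule.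

As drawn, from left to right, this step is a cheletropic loss of sulfur dioxide from a 3-sulfolene to a diene.

The saddle point and the minima on both sides were optimised at B3LYP-D3(BJ)/def2-SVP. Every other level is a single point on those geometries. That leaves us with three questions. What does going to each other level do to the barrier? How high is the barrier at each one? And what becomes of the reaction energy?

Barriers are counted from the reactant at its lowest located minimum; unless something else is named they are given in electronic energy, in the gas phase, at B3LYP-D3(BJ)/def2-SVP.

Take the shifts one level at a time, starting with a level that keeps the basis set. In electronic energy in the gas phase, the change from B3LYP-D3(BJ)/def2-SVP to B3LYP/def2-SVP//B3LYP-D3(BJ)/def2-SVP moves the barrier, counted from the reactant at its lowest located minimum, by 0.8 kcal/mol, which counts as about the same. Now let us take a second basis set. In electronic energy in the gas phase, the change from B3LYP-D3(BJ)/def2-SVP to B3LYP/6-31G(d)//B3LYP-D3(BJ)/def2-SVP raises the barrier, counted from the reactant at its lowest located minimum, by 3.6 kcal/mol (this shift includes the effect of dropping the dispersion correction). The next level has a different functional on the original basis set. In electronic energy in the gas phase, the change from B3LYP-D3(BJ)/def2-SVP to ωB97X-D/def2-SVP//B3LYP-D3(BJ)/def2-SVP raises the barrier, counted from the reactant at its lowest located minimum, by 9.0 kcal/mol. The last level keeps that functional and changes the basis set. In electronic energy in the gas phase, the change from B3LYP-D3(BJ)/def2-SVP to ωB97X-D/def2-TZVP//B3LYP-D3(BJ)/def2-SVP raises the barrier, counted from the reactant at its lowest located minimum, by 14.4 kcal/mol.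

Now for the barriers themselves, in the same order, beginning from the level of the geometries. The calculation gives a 23.4 kcal/mol barrier in electronic energy above the reactant at its lowest located minimum at B3LYP-D3(BJ)/def2-SVP in the gas phase. Next, the same saddle point comes out with a 24.2 kcal/mol barrier in electronic energy above the reactant at its lowest located minimum at B3LYP/def2-SVP//B3LYP-D3(BJ)/def2-SVP in the gas phase. Taken the same way, the step shows a 27.1 kcal/mol barrier in electronic energy above the reactant at its lowest located minimum at B3LYP/6-31G(d)//B3LYP-D3(BJ)/def2-SVP in the gas phase. The climb to the saddle point then amounts to a 32.4 kcal/mol barrier in electronic energy above the reactant at its lowest located minimum at ωB97X-D/def2-SVP//B3LYP-D3(BJ)/def2-SVP in the gas phase. The list closes with a 37.9 kcal/mol barrier in electronic energy above the reactant at its lowest located minimum at ωB97X-D/def2-TZVP//B3LYP-D3(BJ)/def2-SVP in the gas phase.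

Finally, we compare the two sides of the step, `C[C@@H]1C=C(c2ccc(C#N)cc2)CS1(=O)=O` on the left, with `C=C(/C=C\C)c1ccc(C#N)cc1` and `O=S=O` as separate molecules on the right. The step carries an 11.5 kcal/mol reaction energy in electronic energy between the separate, relaxed molecules of the two sides at B3LYP-D3(BJ)/def2-SVP in the gas phase. Next stands a 5.5 kcal/mol reaction energy in electronic energy between the separate, relaxed molecules of the two sides at B3LYP/def2-SVP//B3LYP-D3(BJ)/def2-SVP in the gas phase. Beside it comes an 8.6 kcal/mol reaction energy in electronic energy between the separate, relaxed molecules of the two sides at B3LYP/6-31G(d)//B3LYP-D3(BJ)/def2-SVP in the gas phase. The step then shows a 14.8 kcal/mol reaction energy in electronic energy between the separate, relaxed molecules of the two sides at ωB97X-D/def2-SVP//B3LYP-D3(BJ)/def2-SVP in the gas phase. The closing figure is a 19.1 kcal/mol reaction energy in electronic energy between the separate, relaxed molecules of the two sides at ωB97X-D/def2-TZVP//B3LYP-D3(BJ)/def2-SVP in the gas phase.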